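`C#C[N@@H+:9]([O-:3])[CH:2]=C`

Reacting atoms, as drawn: N9 bears an ethynyl group, one hydrogen, O3 and a vinyl group, and the vinyl group is attached to N9 through its carbon C2. The whole step: `C#C[N@@H+:9]([O-:3])[CH:2]=C>>C#C[NH:9][O:3][CH:2]=C`. This step is classed by the bonds that change in it: a carbon-oxygen bond forms and a carbon-nitrogen bond breaks; the other members are steps that start from one molecule, taken from a public data set and computed anew, that share this pattern. In the steps of one class the same bonds change and the same ones share an atom; the members have at most 10 non-hydrogen atoms.

Back to the drawing of the reactant. It has six non-hydrogen atoms and no ring. N9 carries a formal plus charge and O3 a formal minus charge, which makes the reactant a neutral molecule with two charged centres side by side. O3 has N9 as its sole neighbour. C2 bears one hydrogen and is double-bonded to the methylene end of the vinyl group. The ethynyl group is joined to N9 through its inner carbon, and its outer carbon carries a hydrogen. C2 and O3 are both neighbours of N9, so the two atoms that become bonded stand one atom apart in the reactant. Two bonds change: N9-C2 breaks and C2-O3 forms, in the same step. In the product, C2-O3 is the new bond: C2 now bears O3 in place of N9, O3 has two neighbours, N9 and C2, and N9 has three neighbours and no formal charge, as does O3.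

One level throughout, B3LYP-D3(BJ)/def2-SVP, geometries and harmonic frequencies included; 298.15 K, an ideal gas at 1 atm; in this class one molecule passes through the saddle point; each barrier is taken from the minimum at the reactant end of the path. A Gibbs free energy of activation adds to the electronic barrier the changes in zero-point energy, thermal enthalpy and, times minus the temperature, entropy. This step's barrier is 24.6 kcal/mol in electronic energy and 23.6 kcal/mol in free energy: a correction of -1.0 kcal/mol. Among 137 steps of this class the correction runs from -3.4 kcal/mol to -0.6 kcal/mol in four cases of five, with -2.3 kcal/mol as its median; the step told here lies inside that range. On a further step of the class take 2.3 kcal/mol off the electronic barrier and keep a margin of 1.7 kcal/mol: that held in at least four of five counted steps. On this step the rule predicts 22.3 kcal/mol, the calculation finds 23.6 kcal/mol, 1.3 kcal/mol away, inside the margin.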